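What sits on the reacting atoms in `C[CH:6](C)[N+:9](C)(C#N)[O-:8]>>C[CH:6](C)[O:8][N:9](C)C#N`? As drawn, N9 carries four groups: the isopropyl carbon C6, a methyl group, a cyano group and the oxygen O8. The bonds that change in this step: a carbon-oxygen bond forms and a carbon-nitrogen bond breaks; the members of its class, steps that start from one molecule, drawn from a public data set and recomputed here, share this pattern. Of a structure only the changing bonds, and which of them have an atom in common, decide on membership; 10 non-hydrogen atoms is the largest member's size.

What kind of molecule starts the step? The left side, `C[CH:6](C)[N+:9](C)([O-:8])C#N`, is an amine oxide. N9 has a formal positive charge, and O8, joined to N9 alone, has a formal negative charge, which places the two charges on neighbouring atoms. C6 bears two methyl groups and one hydrogen, and its fourth bond goes to N9.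

Which bonds change, and between which atoms? C6-N9 breaks and C6-O8 forms. The two bonds have C6 in common, and their other ends, N9 and O8, are directly bonded to each other as drawn. The isopropyl group is the part that changes its point of attachment, within one molecule.

What is new in the product? In `C[CH:6](C)[O:8][N:9](C)C#N`, C6 bears O8 in place of N9. O8 now has two bonds, to C6 and N9, and no formal charge. N9 is neutral and bears three groups: O8, the methyl group and the cyano group.

Geometries from B3LYP-D3(BJ)/def2-SVP; on them electronic energies in the gas phase, barriers from the minimum at the reactant end of the path.

+1.1 kcal/mol: by so much this step's barrier moves from B3LYP/def2-SVP, 40.8 kcal/mol, to B3LYP-D3(BJ)/def2-SVP, 41.9 kcal/mol. That move has a median of +0.8 kcal/mol in its class (145 steps computed alike) and runs from +0.2 kcal/mol to +1.2 kcal/mol in eight of ten: this step lies inside that span. The barrier at B3LYP-D3(BJ)/def2-SVP of a next step computed alike is estimated by its barrier at B3LYP/def2-SVP with the class's median added, give or take 0.6 kcal/mol: of the steps counted, eight of ten or more bear that out. For this step the sum of 40.8 kcal/mol and the median is 41.6 kcal/mol; the barrier at B3LYP-D3(BJ)/def2-SVP is 41.9 kcal/mol, 0.3 kcal/mol away, within the allowance; without the median the distance is 1.1 kcal/mol. The 145 steps counted include this step.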